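`Cl[C:2](=[CH2:1])[CH:3]=[O:9].C1C[CH:4]=[CH:7]O1>>Cl[C:2]1=[CH:3][O:9][C@@H:7]2OCC[C@@H:4]2[CH2:1]1`

`CC[C:2](=[CH2:1])[CH:3]=[O:9].C1C[CH:4]=[CH:7]O1>>CC[C:2]1=[CH:3][O:9][C@H:7]2OCC[C@H:4]2[CH2:1]1`

Taken from left to right as drawn, each of the two reactions is a hetero-Diels-Alder reaction of a heterodiene with an alkene.

Both the chloro member and the ethyl member start from the same alkene, a five-membered ring with one oxygen and the double bond C4-C7. Beside it on the left-hand side stands a chain of four atoms: a methylene end C1 double-bonded to C2, then C3, an aldehyde carbon double-bonded to O9. The right-hand side of each reaction is a single molecule, in which a new six-membered ring of C1, C2, C3, O9, C7 and C4 shares the C4-C7 edge with the five-membered ring. Two bonds are new there: C1-C4 and O9-C7. C4-C7, C1-C2 and C3-O9 each drop to a single bond, and C2-C3 rises to a double bond. The one group that is changed sits on C2: the chloro member has a chlorine atom there, the ethyl member an ethyl group. On the left-hand side, C2 is an inner atom of the chain, bonded to C1 and C3. The group therefore sits on an atom whose bonds change, and that atom takes part in neither new bond. On the right-hand side the group is on the same carbon, now a ring atom, with C1 next to it on one side and C3 on the other.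

Right-hand side less left-hand side, taken between the separate, relaxed molecules of the two sides: that is either member's reaction energy; the reaction energies compared come from the single level B3LYP-D3(BJ)/def2-SVP, for the gas phase; lower means further towards the negative; at 1.0 kcal/mol or less apart, two reaction energies are too close to call; neither kind of energy has structures of its own: structures and harmonic frequencies are those of B3LYP-D3(BJ)/def2-SVP; the conditions behind a free energy are an ideal gas at 1 atm for each molecule, and 298.15 K; where two molecules become one, the free motion of two is traded for vibration in one, and the entropy so lost puts the reaction energy in free energy above the electronic one.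

Taken in electronic energy, the reaction energy is -36.3 kcal/mol in the chloro member's case and -33.2 kcal/mol in the ethyl member's; the chloro member's reaction energy is the lower of the two, by 3.1 kcal/mol.

For the reaction energy in free energy the calculation returns -16.9 kcal/mol for the chloro member and -14.3 kcal/mol for the ethyl member: the chloro member is lower in reaction energy by 2.6 kcal/mol.

Subtracting the chloro member's reaction energy from the ethyl member's gives the energy of a formal exchange: the ethyl member's reaction forwards, the chloro member's backwards.

On going from electronic energy to free energy the reaction energy of the chloro member shifts by +19.4 kcal/mol, the one of the ethyl member by +18.9 kcal/mol; with its sign, the difference is +3.1 kcal/mol before and +2.6 kcal/mol after the change, 0.5 kcal/mol apart.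

For this class the count runs over 112 pairs, which draw on 141 reactions: by size, reaction energies shift by 19.0 kcal/mol in the median and differences change by 0.2 kcal/mol; eight in ten differences change by no more than 0.4 kcal/mol; 76 pairs can be ranked in electronic energy, and in free energy the ranking is unchanged in 69, reversed in none and lost, as too close, in 7; this pair is one of the pairs counted for the class.

For one more pair from the class, take the difference in free energy to be its value in electronic energy: within 0.4 kcal/mol of that value eight times out of ten; the ranking is kept in 69 of 76 ranked pairs; for a single reaction energy the median shift is 19.0 kcal/mol: at least twice a difference's 0.2 kcal/mol; the 0.4 kcal/mol reflects how the differences scatter, not how accurate the harmonic treatment is.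

This pair's own difference changes by 0.5 kcal/mol between the two settings, outside the rule's 0.4 kcal/mol; the ranking is the same both times: the chloro member lies lower in electronic energy and in free energy.

How often such an estimate holds was counted on some computed cases of the class; for further cases it may hold less often.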